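`C[N:6]([CH2:9][CH:8]=[CH2:2])[C:5](C(N)=O)=[CH2:3]`

Let us start with the ring of six reacting atoms that forms at the saddle point: N6, C9, C8, C2, C3 and C5, in a chair shape. We draw the reactant `C[N:6]([CH2:9][CH:8]=[CH2:2])[C:5](C(N)=O)=[CH2:3]` on the left of the board. N6 carries a methyl group, the allyl chain through C9, and the vinyl carbon C5, which also bears the primary amide group. C5 is double-bonded to the methylene end C3, and at the other end of the allyl chain C8 is double-bonded to the methylene end C2.

Now we read off what has to happen to reach `C/[N:6]=[C:5](\C(N)=O)[CH2:3][CH2:2][CH:8]=[CH2:9]`. C3-C2 forms between the two methylene ends. N6-C9 breaks. C5-N6 rises to a double bond, while C3-C5 drops to a single bond. In the allyl part, C9-C8 rises to a double bond and C8-C2 drops to a single bond. One bond forms, one breaks, and four change their order, all inside that ring. The amide group and the methyl group on nitrogen stay where they are.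

The saddle point and the minima on both sides are optimised at B3LYP-D3(BJ)/def2-SVP; every other level is a single point on those geometries. Before any energy goes on the board we fix our convention: barriers are counted from the reactant at its lowest located minimum; unless something else is named they are given in electronic energy, in the gas phase, at B3LYP-D3(BJ)/def2-SVP.

What does the barrier of this step do when we keep the geometries and change the level? How high does it stand at each of them? We take the levels one by one, beginning with a change of basis set alone.

There, in electronic energy in the gas phase, the change from B3LYP-D3(BJ)/def2-SVP to B3LYP-D3(BJ)/def2-TZVP//B3LYP-D3(BJ)/def2-SVP lowers the barrier, counted from the reactant at its lowest located minimum, by 1.7 kcal/mol. We then keep that basis set and go through the remaining names. For the next one, in electronic energy in the gas phase, the change from B3LYP-D3(BJ)/def2-SVP to M06-2X/def2-TZVP//B3LYP-D3(BJ)/def2-SVP raises the barrier, counted from the reactant at its lowest located minimum, by 2.8 kcal/mol. After that, in electronic energy in the gas phase, the change from B3LYP-D3(BJ)/def2-SVP to ωB97M-V/def2-TZVP//B3LYP-D3(BJ)/def2-SVP raises the barrier, counted from the reactant at its lowest located minimum, by 3.3 kcal/mol. And finally, in electronic energy in the gas phase, the change from B3LYP-D3(BJ)/def2-SVP to ωB97X-D/def2-TZVP//B3LYP-D3(BJ)/def2-SVP raises the barrier, counted from the reactant at its lowest located minimum, by 4.2 kcal/mol.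

With the shifts written down, we put the barriers themselves beside them, in the same order of levels: on the geometries optimised at B3LYP-D3(BJ)/def2-SVP, the saddle point's and those of the minima on both sides, the barrier in electronic energy above the reactant at its lowest located minimum in the gas phase comes to 35.1 kcal/mol at B3LYP-D3(BJ)/def2-SVP, 33.4 kcal/mol at B3LYP-D3(BJ)/def2-TZVP, 37.8 kcal/mol at M06-2X/def2-TZVP, 38.4 kcal/mol at ωB97M-V/def2-TZVP and 39.3 kcal/mol at ωB97X-D/def2-TZVP.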